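`C/[CH:4]=[C:8](\C)C[C:2](=O)[OH:1]`

C2-C8 has to form, C4-O1 has to form and C2-O1 has to break in the reaction `C/[CH:4]=[C:8](\C)C[C:2](=O)[OH:1]>>C[C@@H:4]([OH:1])[C@@:8]1(C)C[C:2]1=O`. In this step a carbon-carbon bond forms, a carbon-oxygen bond forms, a carbon-oxygen bond breaks and a carbon-carbon double bond becomes a single bond; the steps of its class, steps that start from one molecule, taken from a public data set and computed anew, all share this pattern of bonds between the same elements. The sorting looks at the changing bonds and at which of them share an atom, at nothing beyond in the molecule; the members hold up to 10 non-hydrogen atoms. The starting material is an open-chain carboxylic acid with an alkene in its chain. C2 is the acid carbon, carrying a carbonyl oxygen and the hydroxyl oxygen O1, and a methylene group joins it to C8. C8 is one end of the double bond and also carries a methyl group. C4 is the other end and carries a methyl group and a hydrogen. The two methyl groups stand on the same side of the double bond as drawn. O1 passes from C2 to C4, and C8-C4 drops to a single bond. At the saddle point the reacting atoms C2, C8, C4 and O1 form a ring of four atoms. The product is a ketone with a new three-membered ring made of C2, the methylene carbon and C8. C2 is now the carbonyl carbon of that ring, C8 bears the methyl group and the side chain through C4, and C4 bears the hydroxyl group. Both C4 and C8 are drawn as stereocentres with a set configuration. Geometries from B3LYP-D3(BJ)/def2-SVP; on them electronic energies in the gas phase, barriers from the minimum at the reactant end of the path. This step's barrier reads 84.0 kcal/mol at B3LYP/def2-SVP and 83.3 kcal/mol at B3LYP-D3(BJ)/def2-SVP, a move by -0.7 kcal/mol. For that change the class's median is -0.6 kcal/mol over 125 steps computed alike; eight of ten lie between -1.5 kcal/mol and +0.1 kcal/mol; this step lies inside that span. Here the allowance outweighs the class's median move, -0.6 kcal/mol; take the barrier at B3LYP/def2-SVP of a next step computed alike and add the median of its class; the barrier at B3LYP-D3(BJ)/def2-SVP should lie within 0.9 kcal/mol of that: eight of ten or more of the counted steps lay inside. Taken as it is, this step's barrier at B3LYP/def2-SVP misses the one at B3LYP-D3(BJ)/def2-SVP by 0.7 kcal/mol; with the median added the sum reads 83.4 kcal/mol and misses by 0.1 kcal/mol: within the allowance. This step is itself among the 125 steps counted.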